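`COC(=O)C[N+:3](=[CH2:2])[O-:4].C/[CH:6]=[CH:1]/C=O>>COC(=O)C[N:3]1[CH2:2][C@H:1](C=O)[C@@H:6](C)[O:4]1`

`C1CC1[N+:3](=[CH2:2])[O-:4].C/[CH:6]=[CH:1]/C=O>>C[C@H:6]1[O:4][N:3](C2CC2)[CH2:2][C@@H:1]1C=O`

The two reactions shown share their class: either one, taken from left to right as drawn, is a 1,3-dipolar cycloaddition of a nitrone to an alkene.

The single change between the two structures lies on N3 of the nitrone: the (methoxycarbonyl)methyl member carries a (methoxycarbonyl)methyl group there, the cyclopropyl member a cyclopropyl group. On the left-hand side of each reaction stand two separate molecules. One is the nitrone, in which N3 is double-bonded to the methylene carbon C2, with a formal positive charge on N3 and a formal negative charge on O4. The other is an aldehyde with the double bond C1-C6, where C1 bears the formyl group and C6 a methyl group. On the right-hand side stands one molecule, which carries no formal charges and contains a ring of five atoms in the order N3, C2, C1, C6, O4. Two bonds are new there: C2-C1 forms and O4-C6 forms. Of the double bonds of the left-hand side, C2-N3 drops to a single bond and C1-C6 drops to a single bond. The changed group stands on N3 on both sides, directly on an atom whose bonds change, and is attached there through a carbon atom of its own. In the (methoxycarbonyl)methyl member, the ester function stands one carbon further off from N3.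

The structures of reactants and products were optimised once, at B3LYP-D3(BJ)/def2-SVP, and both levels use them; the reaction energies compared are electronic ones, for the gas phase; one definition serves both members: right-hand side less left-hand side, taken between the separate, relaxed molecules of the two sides; lower means more negative or less positive, and a lower member is named only where the two differ by more than 1.0 kcal/mol. For the reaction energy at B3LYP/def2-SVP the calculation returns -22.0 kcal/mol for the (methoxycarbonyl)methyl member and -20.0 kcal/mol for the cyclopropyl member, so that the (methoxycarbonyl)methyl member lies 2.0 kcal/mol lower. At B3LYP-D3(BJ)/def2-SVP the (methoxycarbonyl)methyl member shows a reaction energy of -31.3 kcal/mol, the cyclopropyl member one of -27.0 kcal/mol, so that the (methoxycarbonyl)methyl member lies 4.3 kcal/mol lower. The cyclopropyl member's reaction energy less the (methoxycarbonyl)methyl member's equals the energy of an exchange on paper, in which the cyclopropyl member's reaction runs forwards and the (methoxycarbonyl)methyl member's backwards. The shifts from B3LYP/def2-SVP to B3LYP-D3(BJ)/def2-SVP are -9.3 kcal/mol (the (methoxycarbonyl)methyl member) and -7.0 kcal/mol (the cyclopropyl member); the difference reads +2.0 kcal/mol at B3LYP/def2-SVP and +4.3 kcal/mol at B3LYP-D3(BJ)/def2-SVP and so changes by 2.3 kcal/mol. Within the class (542 counted pairs from 654 reactions), this change of level shifts a reaction energy by 7.2 kcal/mol and the difference within a pair by 0.6 kcal/mol, median sizes; in eight pairs out of ten the difference changes by at most 1.2 kcal/mol; a lower member is named at B3LYP/def2-SVP in 382 pairs; at B3LYP-D3(BJ)/def2-SVP that member stays lower in 344, gives way in 2, and the call is too close in 36; this pair was itself counted for the class. For a pair of the class that was not counted, take the difference at B3LYP-D3(BJ)/def2-SVP to be its value at B3LYP/def2-SVP: within 1.2 kcal/mol of that value eight times out of ten; in 344 of the 382 ranked pairs the lower member stays the same; for a single reaction energy the median shift is 7.2 kcal/mol: at least twice a difference's 0.6 kcal/mol; the accuracy of either level is not what these counts test. For this pair the rule is off by 2.3 kcal/mol, a miss outside the 1.2 kcal/mol that covers eight pairs in ten; the (methoxycarbonyl)methyl member stays the lower member, at B3LYP/def2-SVP and at B3LYP-D3(BJ)/def2-SVP.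

How often such an estimate holds was counted on some computed cases of the class; for further cases it may hold less often.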